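How high is the barrier for `C[O:7][N:4](O)[CH:6](O)[OH:9]>>C[O:7][C@H:6](O)[N:4](O)[OH:9]`, and what does its transition state look like?

The forecaster's first thought was of an exchange. The forecaster pictured O7 passing from N4 to C6 and O9 passing from C6 to N4 in one motion. It reasoned that a cyclic array of N4, O7, C6 and O9 would carry all of this change. It thought that the lone pairs of each migrating oxygen would let that oxygen begin bonding to its new atom during the stretching of its old bond. The forecaster judged that the spectator hydroxyl groups and the nitrogen lone pair would help only modestly. It reasoned that poor orbital overlap in a four-membered array should put the barrier above that of a simple substitution, and it expected the barrier to stay below that of a fully dissociative route. The forecaster argued that the bonding inventory should change very little in such a swap. It concluded that the transition state would be central and that C6-O7 and C6-O9 would both be stretched there, with C6-O7 slightly longer than C6-O9.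

Now let us walk through it slowly, starting with the drawing itself. In the reactant, nitrogen and carbon are bonded to each other. N4 carries O7 with its methyl group and also a hydroxyl group, and C6 carries O9 and a second hydroxyl group. In the product, C6 carries O7 and N4 carries O9. Two bonds form, N4-O9 and C6-O7, and two break, N4-O7 and C6-O9. The reacting atoms make a ring of four atoms at the transition state.

The path opens with N4-O7 measuring 1.39 Å at the reactant end of the path and C6-O9 measuring 1.39 Å. The saddle point itself has a single imaginary frequency of 835i cm-1. On the carbon side of the ring, the optimised structure has C6-O7 measuring 1.94 Å at the transition state. The forecast of 2.05 Å for C6-O7 was 0.11 Å too long, which counts as a hit. Its partner on that carbon comes next, with C6-O9 measuring 1.92 Å. The forecast of 1.98 Å for C6-O9 was 0.06 Å too long, which counts as a hit. The nitrogen side of the ring has N4-O9 measuring 2.01 Å and N4-O7 measuring 2.06 Å. The path closes with N4-O9 measuring 1.39 Å at the product end of the path and C6-O7 measuring 1.38 Å.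

Look next at the motion along the imaginary mode. Of the stretching of the four forming and breaking bonds in the imaginary mode, C6-O7 makes up 39%, and of the stretching of the four forming and breaking bonds in the imaginary mode, C6-O9 makes up 39%. On the nitrogen side, the two remaining shares are these: of the stretching of the four forming and breaking bonds in the imaginary mode, N4-O9 makes up 12%, and of the stretching of the four forming and breaking bonds in the imaginary mode, N4-O7 makes up 10%.

Bond orders are Wiberg bond orders in the IAO basis and charges are IAO charges, at B3LYP-D3(BJ)/def2-SVP. How far has each bond come, then? The two forming bonds show N4-O9 with a bond order of 0.36 at the transition state and C6-O7 with a bond order of 0.31. For the two breaking bonds, the bond order of N4-O7 at the transition state, 0.32, and that of C6-O9, 0.33, are about the same. N4-O9 has covered 33% of the way to its product bond order at the transition state, and C6-O7 has covered 30% of the way to its product bond order. N4-O7 has covered 71% of the way to its product bond order, and C6-O9 has covered 68% of the way to its product bond order. On average the four forming and breaking bonds stand at 51% of their change in bond order. The blind forecast that the transition state would be central holds: this is a central transition state.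

The two travelling oxygens deserve a glance as well. O7 goes from -0.29 e on O7 at the reactant end of the path to -0.49 e on O7 at the transition state. For the other oxygen, the calculation pairs -0.53 e on O9 at the reactant end of the path with -0.63 e on O9 at the transition state. The path runs in one stage.

That leaves the energies. Energies are given in electronic energy at ωB97M-V/def2-TZVP//B3LYP-D3(BJ)/def2-SVP in the gas phase, unless something else is named, and a barrier is counted from the minimum at the reactant end of the path. Between the two ends of the path stands a reaction energy in electronic energy between the minima at the two ends of the path at ωB97M-V/def2-TZVP//B3LYP-D3(BJ)/def2-SVP in the gas phase that comes to 1.6 kcal/mol. Your first question was the height of the climb. With the saddle point and the minima on both sides kept as optimised at B3LYP-D3(BJ)/def2-SVP, the barrier in electronic energy above the minimum at the reactant end of the path in the gas phase comes to 75.3 kcal/mol at B3LYP-D3(BJ)/def2-SVP, 90.3 kcal/mol at M06-2X/def2-TZVP and 83.6 kcal/mol at ωB97M-V/def2-TZVP. The blind forecast of 41.0 kcal/mol for the barrier in electronic energy above the minimum at the reactant end of the path at ωB97M-V/def2-TZVP//B3LYP-D3(BJ)/def2-SVP in the gas phase was 42.6 kcal/mol too low.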